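The forecaster saw the structures, the bonds that change, the level and the medium, and it saw no number of the calculation. The reaction as drawn is `C/[CH:8]=[CH:9]\[CH2:6][O:2]/[CH:5]=[CH:4]/c1ccc([N+](=O)[O-])cc1>>C[C@H:8]([CH:9]=[CH2:6])[C@@H:4](c1ccc([N+](=O)[O-])cc1)[CH:5]=[O:2]`. The step drawn here, read from left to right, is a Claisen-type [3,3]-sigmatropic rearrangement of an allyl vinyl or allyl aryl ether, sulfide or amine. In the reactant, O2 joins C5 to C6. C4 carries the para-nitrophenyl ring and is double-bonded to C5, while C8 carries the methyl group and is double-bonded to C9. On going to the product, C4-C8 forms and O2-C6 breaks. C5-O2 rises to a double bond, C6-C9 rises to a double bond, C4-C5 drops to a single bond and C9-C8 drops to a single bond.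

The forecaster reasoned that the para-nitrophenyl group on C4 would stabilise the partial radical or partial negative character that would build up there as the oxygen bond loosened. It reasoned that conjugation with that ring would bring the barrier below that of the bare parent ether. The forecaster thought that the same group would pull the transition state toward a more dissociative character, and it expected O2-C6 to be stretched beyond a normal single bond. The methyl group on C8 was thought to cost a little and to cancel part of that gain. The forecaster argued that bond formation between two substituted carbons would keep C4-C8 rather long. The forecaster concluded that the free-energy barrier would lie a bit below that of a plain allyl vinyl ether. It reasoned that bond breaking and bond making would be about equally advanced, and it concluded that the transition state would be central.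

Now to the calculation. Energies are given in free energy (harmonic, 1 M) at M06-2X/def2-TZVP//B3LYP-D3(BJ)/def2-SVP in the gas phase and a barrier is counted from the minimum at the reactant end of the path, unless something else is named. Keeping the structures of the saddle point and of the minima on both sides as B3LYP-D3(BJ)/def2-SVP gave them, the barrier in free energy (harmonic, 1 M) above the minimum at the reactant end of the path in the gas phase is 26.5 kcal/mol at B3LYP-D3(BJ)/def2-SVP, 30.1 kcal/mol at PBE0-D3(BJ)/def2-SVP, 33.8 kcal/mol at ωB97X-D/def2-SVP, 32.6 kcal/mol at ωB97X-D/def2-TZVP and 33.6 kcal/mol at M06-2X/def2-TZVP. The blind forecast of 28.0 kcal/mol for the barrier in free energy (harmonic, 1 M) above the minimum at the reactant end of the path at M06-2X/def2-TZVP//B3LYP-D3(BJ)/def2-SVP in the gas phase proved 5.6 kcal/mol too low. For the step as a whole, the calculation gives a reaction energy of -6.0 kcal/mol in free energy (harmonic, 1 M) between the minima at the two ends of the path at M06-2X/def2-TZVP//B3LYP-D3(BJ)/def2-SVP in the gas phase.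

At the saddle point the reacting atoms form a ring of six atoms, in the chair shape. The breaking bond starts as O2-C6 at 1.43 Å at the reactant end of the path, and the saddle point has O2-C6 at 2.04 Å at the transition state. The forecast of 1.98 Å for O2-C6 proved 0.06 Å too short, which counts as a hit. The forming bond ends as C4-C8 at 1.58 Å at the product end of the path, and the saddle point has C4-C8 at 2.48 Å at the transition state. The forecast of 2.25 Å for C4-C8 proved 0.23 Å too short.

By bond order is meant the Wiberg bond order in the IAO basis, by charge the IAO charge, at B3LYP-D3(BJ)/def2-SVP. The saddle point has C4-C8 with a bond order of 0.24 at the transition state and O2-C6 with a bond order of 0.34. The same structure has C5-O2 with a bond order of 1.48 and C6-C9 with a bond order of 1.44. It also has C4-C5 with a bond order of 1.40 and C9-C8 with a bond order of 1.50. The two atoms of the breaking bond carry a charge of -0.31 e on O2 at the reactant end of the path and a charge of -0.04 e on C6. At the saddle point they carry a charge of -0.42 e on O2 at the transition state and a charge of -0.13 e on C6.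

How far has the reaction come at the saddle point? The path runs in one stage, and along the path O2-C6 changes before C4-C8. O2-C6 has covered 63% of the way to its product bond order at the transition state, and C4-C8 has covered 26% of the way to its product bond order. Bond breaking thus runs ahead of bond making, whereas the forecaster expected the two to be about equally advanced. The two forming and breaking bonds have made 44% of their change in bond order on average. The blind forecast that the transition state would be central holds: this is a central transition state.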